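`C[C:1](=[S:3])[O:6][c:7]1cccc(-c2ncco2)c1`

How much of its old bond and how much of its new one does the ring carbon C7 carry at the saddle point of this step? Look at the drawing: `C[C:1](=[S:3])[O:6][c:7]1cccc(-c2ncco2)c1>>C[C:1]([S:3][c:7]1cccc(-c2ncco2)c1)=[O:6]`. The step drawn here, read from left to right, is a 1,3 shift of an aryl group from oxygen to sulfur in O-aryl thiono compounds.

Start on the left. C1 bears a methyl group, a double bond to S3 and a single bond to O6, and O6 links on to C7, a carbon of a benzene ring. The two ring carbons next to C7 each bear a hydrogen. A five-membered ring containing nitrogen and oxygen sits meta to C7, and it appears unchanged on both sides of the arrow, as does the benzene ring.

Now the right side. S3 is bonded to both C1 and C7, and O6 is bonded to C1 alone. So what must change? C7-S3 forms and C7-O6 breaks. C1-S3 drops to a single bond, and O6-C1 rises to a double bond.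

One convention for what comes next: bond orders are Wiberg bond orders in the IAO basis and charges are IAO charges.

Go to the saddle point. How long are the two bonds to C7 there? The optimised structure has lengths of 2.29 Å for C7-S3 and 1.87 Å for C7-O6 at the transition state. For scale, the ends of the path offer a C7-O6 distance of 1.39 Å at the reactant end of the path and a C7-S3 distance of 1.78 Å at the product end of the path. How much bond is present at the saddle point? You find a C7-S3 bond order of 0.54 at the transition state and a C7-O6 bond order of 0.43. As a share of the whole change, C7-S3 stands at 52% of its change in bond order, and C7-O6 stands at 55% of its change in bond order. Which of the two has come further? At the transition state, C7-O6 and C7-S3 are about equally far along.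

And the two bonds at C1, the other side of this exchange? The same structure has an O6-C1 bond order of 1.49 at the transition state and a C1-S3 bond order of 1.38.

What happens to the charge on the two atoms that trade C7? S3 has a charge of -0.14 e on S3 at the reactant end of the path and a charge of -0.04 e on S3 at the transition state. O6 has a charge of -0.28 e on O6 at the reactant end of the path and a charge of -0.35 e on O6 at the transition state.

Where does this point lie between reactant and product? The saddle point is central. And does the path pass through any intermediate stage? Along the path the bonds change in one stage.

Now for the energy, which we have left until the structures were clear. Unless the sentence names something else, read every energy as electronic energy at B3LYP-D3(BJ)/def2-SVP in the gas phase and every barrier as measured from the minimum at the reactant end of the path. How high is the climb? The calculation puts it at a 41.8 kcal/mol barrier above the minimum at the reactant end of the path, in electronic energy at B3LYP-D3(BJ)/def2-SVP in the gas phase. And where does the step end? The path closes with a reaction energy that comes to -10.9 kcal/mol between the minima at the two ends of the path, in electronic energy at B3LYP-D3(BJ)/def2-SVP in the gas phase.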